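The reactant end of the path is the four-membered ring of `C[C@@H]1CC([N+](=O)[O-])=N1`. Labelled on its reacting atoms, the reaction is `C[C@@H:2]1[CH2:8][C:9]([N+](=O)[O-])=[N:1]1>>C/[CH:2]=[N:1]\[C:9]([N+](=O)[O-])=[CH2:8]`. As drawn, from left to right, this step is a four-electron ring opening of a 1-azetine. In the ring, C2 carries the methyl group and is joined to the methylene carbon C8 and to N1; C9 carries the nitro group, is joined to C8 by a single bond and to N1 by a double bond. On the right of the arrow the ring is gone: an open chain runs from the methyl group through C2, N1 and C9 to C8, a terminal methylene end, and the nitro group still stands on C9. Setting the two sides against each other gives the bond changes. C8-C2 breaks. C8-C9 rises to a double bond. N1-C2 rises to a double bond. C9-N1 drops to a single bond. One ring bond is lost, so the four ring atoms stay linked as a chain. C2 is a stereocentre in the reactant and carries a double bond in the product. The nitro group keeps its formal charges on both sides, plus on its nitrogen and minus on one oxygen.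

How are the four bond changes spread over the path, where does its transition state lie, and how high is that transition state? Energies and bond orders need a convention first. For all that follows, what follows is electronic energy at B3LYP-D3(BJ)/def2-SVP in the gas phase wherever nothing else is named, with each barrier counted from the minimum at the reactant end of the path. Likewise, the bond orders are of Wiberg's kind, in the IAO basis.

In how many stages do the four bond changes run? Along the path the bonds change in one stage. Where on the path does the transition state lie? The transition state comes at 43% of the stretch of the path in which the bonds change, and judged by how far the bond changes have come, the transition state is central. The bond to look at there is C8-C2, the one bond that breaks. 43% into the stretch of the path in which the bonds change, the electronic energy at B3LYP-D3(BJ)/def2-SVP in the gas phase stands at 36.9 kcal/mol above the minimum at the reactant end of the path; C8-C2 is 2.17 Å long (bond order 0.52). How high is the climb to that point? The climb comes out as a barrier of 36.9 kcal/mol in electronic energy above the minimum at the reactant end of the path at B3LYP-D3(BJ)/def2-SVP in the gas phase. Beside it comes a barrier of 40.6 kcal/mol in electronic energy above the minimum at the reactant end of the path at ωB97M-V/def2-TZVP//B3LYP-D3(BJ)/def2-SVP in the gas phase.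

Beyond the saddle point, C8-C2 is again the bond to look at. 75% into the stretch of the path in which the bonds change, the electronic energy at B3LYP-D3(BJ)/def2-SVP in the gas phase stands at 21.8 kcal/mol above the minimum at the reactant end of the path; C8-C2 is 2.47 Å long (bond order 0.16). At 75% of that stretch the path is not yet at its end: the energy there lies 30.6 kcal/mol above the minimum at the product end of the path. The step carries a -8.8 kcal/mol reaction energy in electronic energy between the minima at the two ends of the path at B3LYP-D3(BJ)/def2-SVP in the gas phase.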